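Exam question: for the step `C1CC12[CH:9]=[CH:6][CH:2]=[CH:7]2.c1ccc([CH:3]=[S:8])cc1>>c1ccc([C@H:3]2[C@H:9]3C4(CC4)[C@H:7]([CH:2]=[CH:6]3)[S:8]2)cc1`, how high is the barrier at each level of theory on one set of optimised structures, and how far does each level stand from the level at which those structures were found?

The ring in which the bonds change runs from C3 to S8, on to C7, C2, C6 and C9, and back to C3; at the saddle point these reacting atoms form a ring of six atoms, and the saddle point is the exo one, with phenyl as the reference group.

As drawn, from left to right, this step is a hetero-Diels-Alder reaction of a diene with a thiocarbonyl compound.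

The diene is `[CH:6]1=[CH:9]C2([CH:7]=[CH:2]1)CC2`. Its two ends, C9 and C7, are both bonded to the spiro carbon, and that carbon also belongs to a three-membered ring. The partner `[S:8]=[CH:3]c1ccccc1` has C3 double-bonded to S8 and carries phenyl on C3. C9-C3 forms, and C7-S8 forms. C3-S8 drops to a single bond. C9-C6 and C2-C7 drop to single bonds, and C6-C2 rises to a double bond. In the product `[CH:2]1=[CH:6][C@H:9]2[C@H:3](c3ccccc3)[S:8][C@@H:7]1C21CC1` the spiro carbon bridges C7 and C9 and keeps its three-membered ring.

How high does the saddle point stand above the two molecules? What do other levels give for it, and what do they give for the whole reaction? The saddle point and the minima on both sides were optimised at B3LYP-D3(BJ)/def2-SVP, and every other level is a single point on those geometries.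

Unless something else is named, an energy here is an electronic energy at B3LYP-D3(BJ)/def2-SVP in the gas phase and a barrier is counted from the separated molecules. The geometry's own level gives a 2.9 kcal/mol barrier in electronic energy above the separated molecules at B3LYP-D3(BJ)/def2-SVP in the gas phase. With the dispersion term left out of that level, the calculation has a 15.3 kcal/mol barrier in electronic energy above the separated molecules at B3LYP/def2-SVP//B3LYP-D3(BJ)/def2-SVP in the gas phase. A change of basis set brings a 6.6 kcal/mol barrier in electronic energy above the separated molecules at B3LYP-D3(BJ)/def2-TZVP//B3LYP-D3(BJ)/def2-SVP in the gas phase. The next single point yields a 7.7 kcal/mol barrier in electronic energy above the separated molecules at M06-2X/def2-TZVP//B3LYP-D3(BJ)/def2-SVP in the gas phase. After it comes a 2.9 kcal/mol barrier in electronic energy above the separated molecules at PBE0-D3(BJ)/def2-TZVP//B3LYP-D3(BJ)/def2-SVP in the gas phase. The series closes with a 10.2 kcal/mol barrier in electronic energy above the separated molecules at ωB97X-D/def2-TZVP//B3LYP-D3(BJ)/def2-SVP in the gas phase.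

Now the reaction energies, level by level in the same order. The geometry's own level has a reaction energy that comes to -21.1 kcal/mol in electronic energy between the separate, relaxed molecules of the two sides at B3LYP-D3(BJ)/def2-SVP in the gas phase. With the dispersion term left out, the calculation has a reaction energy that comes to -9.5 kcal/mol in electronic energy between the separate, relaxed molecules of the two sides at B3LYP/def2-SVP//B3LYP-D3(BJ)/def2-SVP in the gas phase. The change of basis set brings a reaction energy that comes to -15.8 kcal/mol in electronic energy between the separate, relaxed molecules of the two sides at B3LYP-D3(BJ)/def2-TZVP//B3LYP-D3(BJ)/def2-SVP in the gas phase. The next single point yields a reaction energy that comes to -21.5 kcal/mol in electronic energy between the separate, relaxed molecules of the two sides at M06-2X/def2-TZVP//B3LYP-D3(BJ)/def2-SVP in the gas phase. After it comes a reaction energy that comes to -26.5 kcal/mol in electronic energy between the separate, relaxed molecules of the two sides at PBE0-D3(BJ)/def2-TZVP//B3LYP-D3(BJ)/def2-SVP in the gas phase. The series closes with a reaction energy that comes to -22.5 kcal/mol in electronic energy between the separate, relaxed molecules of the two sides at ωB97X-D/def2-TZVP//B3LYP-D3(BJ)/def2-SVP in the gas phase.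

How far, then, does each barrier stand from the one at the geometry's own level? The dispersion term comes before the single points: at B3LYP-D3(BJ)/def2-SVP, in electronic energy, the D3(BJ) dispersion term lowers the barrier, counted from the separated molecules, by 12.4 kcal/mol. In electronic energy in the gas phase, the change from B3LYP-D3(BJ)/def2-SVP to B3LYP-D3(BJ)/def2-TZVP//B3LYP-D3(BJ)/def2-SVP raises the barrier, counted from the separated molecules, by 3.7 kcal/mol. In electronic energy in the gas phase, the change from B3LYP-D3(BJ)/def2-SVP to M06-2X/def2-TZVP//B3LYP-D3(BJ)/def2-SVP raises the barrier, counted from the separated molecules, by 4.8 kcal/mol. In electronic energy in the gas phase, the change from B3LYP-D3(BJ)/def2-SVP to PBE0-D3(BJ)/def2-TZVP//B3LYP-D3(BJ)/def2-SVP moves the barrier, counted from the separated molecules, by 0.0 kcal/mol: the two values count as about the same. In electronic energy in the gas phase, the change from B3LYP-D3(BJ)/def2-SVP to ωB97X-D/def2-TZVP//B3LYP-D3(BJ)/def2-SVP raises the barrier, counted from the separated molecules, by 7.3 kcal/mol.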